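The azide `Clc1ccc([N:1]=[N+:2]=[N-:7])cc1` carries its para-chlorophenyl ring on N1, the substituted nitrogen. N2 stands in the middle of the chain, and N7 at its free end bears no substituent. As drawn, N2 has the formal positive charge and N7 the formal negative one. The alkene `C/[CH:3]=[CH:4]/OC(F)(F)F` has a methyl group on C3 and a trifluoromethoxy group on C4, drawn trans across the double bond. The oxygen of that group is bonded directly to C4.

Closing a ring joins N1 and N7 to the two alkene carbons, and this can be done in two ways. In `Clc1ccc([N:1]=[N+:2]=[N-:7])cc1.C/[CH:3]=[CH:4]/OC(F)(F)F>>C[C@H:3]1[N:1](c2ccc(Cl)cc2)[N:2]=[N:7][C@@H:4]1OC(F)(F)F`, N1-C3 and N7-C4 form. The product `C[C@@H:3]1[C@@H:4](OC(F)(F)F)[N:7]=[N:2][N:1]1c1ccc(Cl)cc1` has the trifluoromethoxy-bearing carbon bonded to the terminal nitrogen N7, with the methyl-bearing carbon on N1. In the alternative `Clc1ccc([N:1]=[N+:2]=[N-:7])cc1.C/[CH:3]=[CH:4]/OC(F)(F)F>>C[C@@H:3]1[N:7]=[N:2][N:1](c2ccc(Cl)cc2)[C@H:4]1OC(F)(F)F`, N1-C4 and N7-C3 form. The product `C[C@@H:3]1[N:7]=[N:2][N:1](c2ccc(Cl)cc2)[C@H:4]1OC(F)(F)F` has the trifluoromethoxy-bearing carbon bonded to N1, the nitrogen that carries the aryl ring. Each product is a five-membered ring of three nitrogens and two carbons, and C3-C4 and N1-N2 each drop to a single bond on either path. The two paths are named by where the trifluoromethoxy-bearing carbon ends up: at terminal nitrogen or at substituted nitrogen.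

From the structures one would expect the oxygen on C4 to pass a lone pair into the double bond, even with the trifluoromethyl group draining that donation. The forecaster reasoned that C3 would then be the nucleophilic end of the alkene, and that C4 would best carry developing positive character. The forecaster argued that N7 would be the nitrogen readiest to accept electrons, since conjugation with the chloroaryl ring would dilute the electron deficiency of N1. The forecaster inferred that N7 would reach toward C3 and that N1 would close onto C4. It also thought that the trifluoromethoxy group would incur a penalty beside the aryl-bearing nitrogen, and that this penalty would take back part of the weakened electronic preference. The forecaster expected that the path with the trifluoromethoxy-bearing carbon at substituted nitrogen would have the lower barrier, and it guessed a figure for the gap between the two.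

Unless the sentence names something else, read every energy as electronic energy at ωB97M-V/def2-TZVP on geometries from B3LYP-D3(BJ)/def2-SVP in the gas phase and every barrier as measured from the separated molecules. On the two barriers, the blind forecast that the trifluoromethoxy-bearing carbon at substituted nitrogen path would have the lower barrier holds: the barrier in electronic energy above the separated molecules at ωB97M-V/def2-TZVP//B3LYP-D3(BJ)/def2-SVP in the gas phase on the trifluoromethoxy-bearing carbon at terminal nitrogen path, 23.4 kcal/mol, is higher than that on the trifluoromethoxy-bearing carbon at substituted nitrogen path, 21.4 kcal/mol. The blind forecast of 2.0 kcal/mol for the gap by which the trifluoromethoxy-bearing carbon at substituted nitrogen path would lie below the other, both barriers taken in electronic energy above the separated molecules at ωB97M-V/def2-TZVP//B3LYP-D3(BJ)/def2-SVP in the gas phase, came out exactly right, which counts as a hit.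

The transition states come next. By bond order is meant the Wiberg bond order in the IAO basis, at B3LYP-D3(BJ)/def2-SVP. On the path with the trifluoromethoxy-bearing carbon at terminal nitrogen, the bonds to watch are N1-C3 and N7-C4. N1-C3 stands at 34% of its change in bond order at the transition state of the trifluoromethoxy-bearing carbon at terminal nitrogen path, and N7-C4 stands at 37% of its change in bond order. Here on average the two forming bonds stand at 36% of their change in bond order, and the optimised structure has a synchronicity of 0.95 at the transition state of the trifluoromethoxy-bearing carbon at terminal nitrogen path.

The path with the trifluoromethoxy-bearing carbon at substituted nitrogen passes through a transition state in which the reacting atoms form a ring of five atoms. N1-C4 stands at 30% of its change in bond order at the transition state of the trifluoromethoxy-bearing carbon at substituted nitrogen path, and N7-C3 stands at 40% of its change in bond order. Here on average the two forming bonds stand at 35% of their change in bond order, and the optimised structure has a synchronicity of 0.85 at the transition state of the trifluoromethoxy-bearing carbon at substituted nitrogen path.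

In the calculation, the barrier in electronic energy above the separated molecules at ωB97M-V/def2-TZVP//B3LYP-D3(BJ)/def2-SVP in the gas phase of the trifluoromethoxy-bearing carbon at terminal nitrogen path lies 2.0 kcal/mol above that of the trifluoromethoxy-bearing carbon at substituted nitrogen path, and the trifluoromethoxy-bearing carbon at substituted nitrogen path is favoured over the trifluoromethoxy-bearing carbon at terminal nitrogen path, of the paths computed.

How far has each transition state come? The mean share of their change in bond order that the two forming bonds have made at the transition state of the trifluoromethoxy-bearing carbon at substituted nitrogen path, 35%, and that at the transition state of the trifluoromethoxy-bearing carbon at terminal nitrogen path, 36%, are about the same, and the transition state is early in both paths. On the balance between the two forming bonds of each path, the synchronicity at the transition state of the trifluoromethoxy-bearing carbon at terminal nitrogen path, 0.95, is larger than that at the transition state of the trifluoromethoxy-bearing carbon at substituted nitrogen path, 0.85. The two products differ as well: the reaction energy in electronic energy between the separate, relaxed molecules of the two sides at ωB97M-V/def2-TZVP//B3LYP-D3(BJ)/def2-SVP in the gas phase on the trifluoromethoxy-bearing carbon at substituted nitrogen path, -35.1 kcal/mol, is lower than that on the trifluoromethoxy-bearing carbon at terminal nitrogen path, -31.2 kcal/mol. For comparison, the barrier in electronic energy above the separated molecules at B3LYP-D3(BJ)/def2-SVP in the gas phase on the trifluoromethoxy-bearing carbon at substituted nitrogen path, 14.5 kcal/mol, is lower than that on the trifluoromethoxy-bearing carbon at terminal nitrogen path, 16.5 kcal/mol.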